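Student: When methylketene meets carbamic acid and a four-membered lactone closes, what happens to the two new bonds along the way, and how high is the climb?

Tutor: Let us begin with what the drawings show. The ketene `C[CH:9]=[C:4]=O` has a methyl group and a hydrogen on C9, while C4 sits between C9 and the ketene oxygen. In the acid `N[C:3](O)=[O:1]`, C3 carries an amino group, a hydroxyl group and the doubly bonded O1. The product `C[C@H:9]1[C:4](=O)[O:1][C@@:3]1(N)O` is a ring of four atoms made of C9, C4, O1 and C3. To reach it, C9-C3 forms and C4-O1 forms. C9-C4 drops to a single bond and C3-O1 drops to a single bond. Nothing is cut.

Somebody with only these drawings made a forecast. The forecaster reasoned that C4 would attract a nucleophile and that C9 would act as one. It reasoned that the amino and hydroxyl groups would push lone-pair density toward O1, so that C3 should be a reluctant partner for C9. The forecaster therefore expected O1 to reach C4 first, with charge separating between the two fragments. It expected C9 to close onto C3 only afterwards, over a single saddle point but in two distinguishable stages. The forecaster thought that the small ring and the deactivated C3 would raise the barrier, while it judged that the willing O1 would help. The forecaster pictured one bond largely made and the other still long at the top, so it guessed a central saddle point.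

Now we walk the path. Two conventions come first: what follows is electronic energy at B3LYP-D3(BJ)/def2-SVP in the gas phase wherever nothing else is named, with each barrier counted from the complex of the two partners, and the bond orders are of Wiberg's kind, in the IAO basis.

Look at the two gaps that have to close, near the reactant end. The calculation gives this starting picture of them: 2% into the stretch of the path in which the bonds change, the electronic energy at B3LYP-D3(BJ)/def2-SVP in the gas phase stands at 15.9 kcal/mol above the complex of the two partners; C9-C3 is 2.73 Å long (bond order 0.01), C4-O1 is 2.14 Å long (0.12).

Next, turn to the top of the hill and look at the same two contacts there. According to the calculation, the transition state lies at 48% of the stretch of the path in which the bonds change. Just past that place, 49% into the stretch of the path in which the bonds change, the electronic energy at B3LYP-D3(BJ)/def2-SVP in the gas phase stands at 36.7 kcal/mol above the complex of the two partners; C9-C3 is 2.20 Å long (bond order 0.35), C4-O1 is 1.53 Å long (0.72). At the top itself, C4-O1 is further along than C9-C3 at the transition state.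

How high is the top? The calculation gives a 36.8 kcal/mol barrier in electronic energy above the complex of the two partners at B3LYP-D3(BJ)/def2-SVP in the gas phase. On the same geometries it also gives a 37.9 kcal/mol barrier in electronic energy above the complex of the two partners at ωB97M-V/def2-TZVP//B3LYP-D3(BJ)/def2-SVP in the gas phase.

What remains is to hold the forecast against all this. On the height: the blind forecast of 30.0 kcal/mol for the barrier in electronic energy above the complex of the two partners at B3LYP-D3(BJ)/def2-SVP in the gas phase came out 6.8 kcal/mol too low. On the place of the saddle point: the blind forecast that the transition state would be central holds: judged by how far the bond changes have come, the transition state is central. On the sequence: the forecast that C4-O1 would change before C9-C3 along the path has the numbers leaning in its favour: they put C4-O1 ahead, though not by enough on every measure for a firm call. On the form of the path: the forecast that the path would run in two stages does not hold: the path runs in one stage.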